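At which point of its path does the saddle point of this step lie, how does that point go with the reaction energy, and where does the step stand among its class?

The path begins at its reactant end, before any bond has started to change. The reaction as drawn is `C[Si](C)(C)[C@:1]1(C)[C:7](C)=[CH:3][C:6]1=O>>C[Si](C)(C)/[C:1](C)=[C:7](/C)[CH:3]=[C:6]=O`. The step drawn here, read from left to right, is an electrocyclic ring opening of a cyclobutenone to a vinylketene.

The reactant is `C[C:7]1=[CH:3][C:6](=O)[C@:1]1(C)[Si](C)(C)C`. Its ring holds four carbon atoms: C1 is bonded to C7, C7 to C3, C3 to C6 and C6 to C1. C6 is the carbonyl carbon, and its oxygen stands outside the ring. C3 and C7 share the ring's double bond. C1 is the one saturated ring carbon and a stereocentre as drawn.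

C1 carries two groups, a methyl group and a trimethylsilyl group. Silicon is thus bonded directly to one end of the bond that breaks. C7, next to C1, carries a methyl group. C3 carries one hydrogen and no other substituent. C6, at the other end of the breaking bond, carries only its oxygen.

The product is `C/[C:7]([CH:3]=[C:6]=O)=[C:1](\C)[Si](C)(C)C`, an open chain of the same four carbon atoms in the order C1, C7, C3, C6, with the oxygen at its end on C6. Four bonds change between the two structures. C6-C1 breaks, and it is the one bond lost. No new bond forms between atoms that were apart. C6-C3 rises to a double bond, which gives C6 two double bonds, one to C3 and one to oxygen. C7-C1 rises to a double bond. C3-C7 drops to a single bond. The carbon-oxygen bond is drawn double on both sides.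

Every substituent stays on its atom: C1 keeps its methyl and trimethylsilyl groups, C7 its methyl group and C3 its hydrogen. C1 is no stereocentre in the product as drawn, where it is one end of a carbon-carbon double bond. Read along the chain, the product has a double bond between C1 and C7, a single bond between C7 and C3, and the ketene end made of C3, C6 and the oxygen.

Energies are electronic, at B3LYP-D3(BJ)/def2-SVP in the gas phase, counted from the minimum at the reactant end of the path; how far a bond has come means the share made of its change in Wiberg bond order between the path's two ends. 22.3 kcal/mol up to the saddle point, +4.8 kcal/mol from end to end of the path. The saddle point has C6-C1 at 2.17 Å (bond order 0.39). 60%: so far the breaking bond has come at the saddle point; over 632 steps of the class, computed alike, the median is 59%, and the middle eight tenths run from 56% to 63%: this step lies inside that span. These steps split at their median reaction energy, -1.5 kcal/mol: the half with the lower reaction energies has its saddle points at a median of 58%, the other half at 60%: in this class the bonds have come less far at the saddle points of the steps with the lower reaction energies; this step is of the half with the higher reaction energies. Its class beside two others computed alike, in the order of their median reaction energies; each gives that median and the median of how far the bonds have come at the saddle points: 118 steps of the kind a 1,3-dipolar cycloaddition of a nitrile oxide to an alkyne: -76.2 kcal/mol, 18%; 165 steps of the kind a hetero-Diels-Alder reaction of a heterodiene with an alkene: -29.0 kcal/mol, 35%; this step's own class, 632 steps: -1.5 kcal/mol, 59%. In this step's class the bonds have come within 4 points of the class's median in eight of ten or more of the steps: so much to allow for on a next step of the class; less far the lower that next step's reaction energy.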